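In `C=[C:8]1O[CH:4]=[C:9](O)[N:2]1C>>C=[C:8]1O[CH:4]1/[C:9](O)=[N:2]/C`, the bond to be made is C8-C4 and the bond to be broken is N2-C8. A carbon-carbon bond forms, a carbon-nitrogen bond breaks, a carbon-nitrogen single bond becomes a double bond and a carbon-carbon double bond becomes a single bond: this step and the other members of its class, steps that start from one molecule, taken from two public data sets and computed anew, share this pattern of bonds. Membership goes by the changing bonds and by which of them share an atom, not by what else the molecule bears; the largest member has 10 non-hydrogen atoms.

What is the starting molecule? It is a single five-membered ring, made up of C8, the ring oxygen, C4, C9 and N2. C8 carries an exocyclic methylene group and is bonded to both the ring oxygen and N2. C4 carries one hydrogen, is bonded to the ring oxygen and is double-bonded to C9. C9 bears a hydroxyl group, and N2 bears a methyl group.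

Which other bonds change between the reacting atoms? N2-C9 rises to a double bond, and C9-C4 drops to a single bond. At the saddle point, the reacting atoms C8, C4, C9 and N2 form a ring of four atoms.

What is new in the product? `C=[C:8]1O[CH:4]1/[C:9](O)=[N:2]/C` has a three-membered ring of C8, C4 and the oxygen. C4 now bears C9 as a side chain outside that ring. N2 now stands in an open chain, bonded only to C9 and its methyl carbon.

Measured from the minimum at the reactant end of the path, the two barriers share one level, B3LYP-D3(BJ)/def2-SVP in the gas phase, which also gave geometries and harmonic frequencies; in this class one molecule passes through the saddle point. No vibration is ever at rest; what all of them keep at absolute zero is the zero-point energy, and its change enters the barrier. A correction of -2.6 kcal/mol leads from this step's barrier of 75.3 kcal/mol in electronic energy to 72.7 kcal/mol with zero-point energy. The class is counted over 194 steps: their median correction is -2.3 kcal/mol, and four in five of them fall between -3.1 kcal/mol and -1.6 kcal/mol; the step told here lies inside that range. With 2.3 kcal/mol taken off, the electronic barrier met the barrier with zero-point energy within 0.8 kcal/mol in at least four of five counted steps; the same serves for a further step of the class. Here: 73.0 kcal/mol with the median correction, 72.7 kcal/mol by the calculation: 0.3 kcal/mol apart, inside the margin.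

How often such an estimate holds was counted on some computed cases of the class; for further cases it may hold less often.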